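What exactly happens to the atoms of this four-membered ring when the molecule comes apart?

Let us begin with the groups at the reacting atoms: in `CC[C@@:3]1(c2cccc([N+](=O)[O-])c2)[CH2:5][C:7](=O)[O:9]1>>CC[C:3](c1cccc([N+](=O)[O-])c1)=[O:9].O=[C:7]=[CH2:5]`, C3 carries an ethyl group and a phenyl ring that has a nitro group in the meta position.

The step drawn here, read from left to right, is a [2+2] cycloreversion of a beta-lactone to a ketene and a carbonyl compound.

Now take the left side atom by atom. The reactant holds a ring of four atoms: C3 is bonded to C5, C5 to C7, C7 to O9, and O9 closes the ring at C3. With its two ring bonds and its two groups, C3 bears no hydrogen, and it is drawn as a stereocentre with a defined configuration. C5 is a methylene group and has two hydrogens. C7 is the carbonyl carbon of the lactone and carries an oxygen outside the ring, while O9 is the ring oxygen, singly bonded to both of its carbon neighbours.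

The right side has two separate molecules. One is an aryl ketone, in which C3 has three neighbours and is no longer a stereocentre, and O9 is the carbonyl oxygen. The other is ketene, a chain of three heavy atoms: C5 at one end, C7 in the middle and the former carbonyl oxygen at the other end.

Two bonds break, and they lie opposite each other in the ring: C5-C3 and O9-C7. On the ketone side, C3-O9 rises to a double bond. On the ketene side, C5-C7 rises to a double bond. Each of these double bonds joins two atoms that are already bonded on the left side.

The two levels differ in how the energy is computed, not in the structures: the geometries are those of B3LYP-D3(BJ)/def2-SVP; electronic energies in the gas phase are used throughout; a reaction energy is the difference between the separate, relaxed molecules of the two sides.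

The reaction energy of this step is 19.8 kcal/mol at B3LYP/def2-SVP, 26.0 kcal/mol at B3LYP-D3(BJ)/def2-SVP; that is a shift of +6.2 kcal/mol.

Among the 167 steps counted for this class, the median shift is +5.4 kcal/mol and eight of ten fall between +3.8 kcal/mol and +6.6 kcal/mol; this step is among those counted and lies inside that span.

As to a further step of the class, add 5.4 kcal/mol to its reaction energy at B3LYP/def2-SVP to estimate the one at B3LYP-D3(BJ)/def2-SVP; 1.6 kcal/mol is the margin (how far that span reaches from its median); that margin is on the change of level alone.

For this step the rule yields 19.8 kcal/mol plus 5.4 kcal/mol, that is 25.2 kcal/mol, where B3LYP-D3(BJ)/def2-SVP gives 26.0 kcal/mol, a gap of 0.8 kcal/mol, inside the margin.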